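Which bonds have to be made and broken in the step `CC[C:5]#[N+:1][CH-:3]/[CH:2]=[N:6]/C>>CC[c:5]1[n:1][cH:3][cH:2][n:6]1C`? The step drawn here, read from left to right, is a ring closure of a C-imidoyl nitrile ylide to an imidazole. C5-N6 is the one bond that has to be made, and no bond between two atoms is lost. The reactant is an open chain in the order C5, N1, C3, C2, N6, with a triple bond at C5-N1, a single bond at C3-C2 and a double bond at C2-N6. Its formal charges are plus on N1 and minus on C3. The product is a neutral five-membered ring of three carbons and two nitrogens. In that ring, drawn with alternating bonds, C3-C2 rises to a double bond, C2-N6 drops to a single bond, and C5-N1 is a double bond. C5 carries an ethyl group and N6 a methyl group, while C3 and C2 each carry one hydrogen. By reaction energy is meant the difference between the reactant and the product, each at its lowest located minimum; one set of geometries, optimised at B3LYP-D3(BJ)/def2-SVP, serves both levels; the energies are electronic, in the gas phase. This step's reaction energy is -58.9 kcal/mol at B3LYP-D3(BJ)/def2-SVP and -55.8 kcal/mol at B3LYP-D3(BJ)/def2-TZVP, a shift of +3.1 kcal/mol. In this class, with 77 steps counted, the shift has its median at +2.9 kcal/mol; +2.5 kcal/mol to +3.7 kcal/mol holds eight of ten; among those counted, this step lies inside that span. With a further step of this class in hand, the class's rule gives that step's reaction energy at B3LYP-D3(BJ)/def2-TZVP as the one at B3LYP-D3(BJ)/def2-SVP plus 2.9 kcal/mol, allowing 0.8 kcal/mol, that span's farthest reach from its median; that margin is on the change of level alone. Applied to this step, the rule turns -58.9 kcal/mol into -56.0 kcal/mol (plus 2.9 kcal/mol), where B3LYP-D3(BJ)/def2-TZVP gives -55.8 kcal/mol, a gap of 0.2 kcal/mol, inside the margin; the rule aside, 3.1 kcal/mol separates the value at B3LYP-D3(BJ)/def2-SVP from the value at B3LYP-D3(BJ)/def2-TZVP. With the geometries unchanged, a better level, ωB97M-V/def2-TZVP, gives this step a reaction energy of -66.1 kcal/mol.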